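Student: Take this step: `Clc1cccc([C:2]2=[C:8](Cl)[C@@H:4]3CC[C@H:7]2[C:9]3=[O:3])c1>>[O+:3]#[C-:9].Clc1cccc([C:2]2=[CH:7]CC[CH:4]=[C:8]2Cl)c1`. As drawn, from left to right, this step is a cheletropic loss of carbon monoxide from a cyclic ketone to a diene. Which bonds have to be made and which broken here?

Tutor: Start with the two bonds that break, C4-C9 and C7-C9. Both are single bonds to the carbonyl carbon C9, and with both gone, C9 and O3 stand apart as a molecule of their own. No bond forms between atoms that are unbonded in the reactant. Now take the left side. The reactant is a bicyclic ketone with seven ring carbons. C9, doubly bonded to O3, bridges C4 and C7. Each of those two carbons carries one hydrogen and one methylene group, and the two methylene groups are bonded to each other. C4 is also bonded to C8, and C7 to C2, with a double bond between C8 and C2. C8 carries a chlorine atom. C2 carries a phenyl ring that has a chlorine atom meta to C2. The right side has two molecules. One is carbon monoxide, where C9-O3 is drawn as a triple bond, with a formal negative charge on C9 and a formal positive charge on O3. The other is the diene, a six-membered carbocycle with two carbon-carbon double bonds. In the ring, C8-C2 drops to a single bond. C4-C8 rises to a double bond, and C2-C7 rises to a double bond. C7 and C4 are the two ends of the diene, and C2 and C8 are its two inner carbons.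

A reaction energy is the difference between the separate, relaxed molecules of the two sides; the geometries come from B3LYP-D3(BJ)/def2-SVP and stay the same at both levels; all energies are electronic energies in the gas phase. From M06-2X/def2-TZVP to ωB97M-V/def2-TZVP this step's reaction energy goes from 7.1 kcal/mol to 9.1 kcal/mol: a shift of +2.0 kcal/mol. In this class, with 454 steps counted, the shift has its median at +1.8 kcal/mol; +1.0 kcal/mol to +2.6 kcal/mol holds eight of ten; this step, one of those counted, lies inside that span. For a further step of this class, its reaction energy at M06-2X/def2-TZVP plus 1.8 kcal/mol stands for the one at ωB97M-V/def2-TZVP, usually to within 0.8 kcal/mol (how far the span above reaches from its median); what the margin covers is the shift's spread among the counted steps, not the error of either level. On this step: 7.1 kcal/mol plus 1.8 kcal/mol gives 8.9 kcal/mol; the value computed at ωB97M-V/def2-TZVP is 9.1 kcal/mol, a gap of 0.2 kcal/mol, inside the margin.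

How often such an estimate holds was counted on some computed cases of the class; for further cases it may hold less often.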